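`FC(F)[CH2:5][OH:8].C/[N:1]=[CH:4]/C1CCC1>>FC(F)[CH:5]=[O:8].C[NH:1][CH2:4]C1CCC1`

`FC(F)[CH2:5][OH:8].C/[N:1]=[CH:4]/c1cccc(C#N)c1>>FC(F)[CH:5]=[O:8].C[NH:1][CH2:4]c1cccc(C#N)c1`

The two reactions drawn here belong to one class: read from left to right, each is an uncatalysed transfer of two hydrogens from an alcohol to an imine.

One group is all that separates the two drawings: the substituent on the imine carbon C4 is a cyclobutyl group in the cyclobutyl member and a 3-cyanophenyl group in the 3-cyanophenyl member. The cyclobutyl group is a saturated ring of four carbons. The 3-cyanophenyl group is a benzene ring with its cyano group meta to the point of attachment. C4 gains a bond to hydrogen in both members, and the changed group sits directly on that atom. The cyano group is bonded to none of the reacting atoms.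

The rest of the reacting core reads the same in both members. The alcohol is an ethanol carrying two fluorines on its end carbon: C5 bears O8, H5 and a difluoromethyl group, and O8 bears H8. The imine has a methyl group on N1 and a double bond between N1 and C4.

Two bonds form, H5-C4 and H8-N1, and two break, H5-C5 and O8-H8. C4-N1 drops to a single bond, and C5-O8 rises to a double bond. The alcohol ends as difluoroacetaldehyde, with C5 as its carbonyl carbon and O8 as its carbonyl oxygen. The imine ends as a secondary amine, in which N1 bears the methyl group, the former H8 and C4, and C4 keeps the changed group.

No lower barrier is named where the two lie within 1.0 kcal/mol; the geometries come from B3LYP-D3(BJ)/def2-SVP for both kinds of energy, the harmonic frequencies from the same level; for either member a barrier is the height above the separated molecules; all barriers here come from one level, B3LYP-D3(BJ)/def2-SVP, in the gas phase; the zero-point-corrected energy is the electronic energy plus the zero-point energy of the harmonic vibrations.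

The cyclobutyl member comes to a barrier of 16.2 kcal/mol in electronic energy, the 3-cyanophenyl member to one of 19.2 kcal/mol; the cyclobutyl member's is the lower by 3.0 kcal/mol.

The barriers in the zero-point-corrected energy are 14.9 kcal/mol for the cyclobutyl member and 17.6 kcal/mol for the 3-cyanophenyl member; the cyclobutyl member's is the lower by 2.7 kcal/mol.

The cyclobutyl member's barrier moves by -1.3 kcal/mol from electronic energy to the zero-point-corrected energy, the 3-cyanophenyl member's by -1.6 kcal/mol; the gap, the 3-cyanophenyl member's barrier less the cyclobutyl member's, goes from +3.0 kcal/mol to +2.7 kcal/mol: a move of 0.3 kcal/mol.

For the 192 pairs counted in this class, which 189 reactions make up, the sizes of the moves have these medians: 1.6 kcal/mol for a barrier, 0.2 kcal/mol for a gap; for eight of ten gaps the move is 0.6 kcal/mol or less; where the gap is called in electronic energy, in 103 pairs, the order holds in the zero-point-corrected energy in 94, turns in none and is too close to call in 9; this pair is among those counted.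

Where a further pair of the class comes in, the estimate of the gap in the zero-point-corrected energy is the gap in electronic energy, to within 0.6 kcal/mol in eight cases of ten; against a gap's 0.2 kcal/mol, a barrier's own median move is 1.6 kcal/mol: twice as much or more; these numbers leave aside how near the harmonic treatment comes to the truth.

Here the gap moves by 0.3 kcal/mol, which is within the allowance of 0.6 kcal/mol; and the order stands: the lower barrier is the cyclobutyl member's in electronic energy and in the zero-point-corrected energy.

How often such an estimate holds was counted on some computed cases of the class; for further cases it may hold less often.

Outside that comparison, on the same geometries, the more reliable ωB97M-V/def2-TZVP gives electronic barriers of 26.9 kcal/mol for the cyclobutyl member and 30.4 kcal/mol for the 3-cyanophenyl member.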